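`[F:6][C:7][F:1].COc1ccccc1C(C)(C)[C:9]#[CH:5]>>COc1ccccc1C(C)(C)[C:9]1=[CH:5][C@:7]1([F:6])[F:1]`

`[F:6][C:7][F:1].CC(C)(c1ccccc1F)[C:9]#[CH:5]>>CC(C)(c1ccccc1F)[C:9]1=[CH:5][C@@:7]1([F:6])[F:1]`

Read from left to right, both reactions drawn here are of one class: each is an addition of a singlet carbene to an alkyne (a cyclopropene forms).

In the 2-methoxyphenyl member and the 2-fluorophenyl member alike, the carbene partner is difluorocarbene, whose carbon C7 carries F6 and F1 and no further atom. The alkyne partner is also built alike in both: C5 is the terminal alkyne carbon and bears a hydrogen, and C9 is the internal alkyne carbon. C9 is attached to a quaternary carbon that carries two methyl groups and a benzene ring. Two bonds form, C7-C5 and C7-C9, and no bond breaks. C5-C9, a triple bond in the alkyne, is a double bond in the product. F6 and F1 stay on C7. The one group that is changed sits on the benzene ring, at the ring carbon ortho to the carbon that bears the quaternary centre: a methoxy group in the 2-methoxyphenyl member, a fluorine atom in the 2-fluorophenyl member. That ring carbon is three bonds away from C9, so the changed group stands neither on a reacting atom nor next to one, but further off. Each product is a cyclopropene, a three-membered ring of carbon atoms with one double bond and one difluorinated carbon. In both products the quaternary carbon remains on C9, and C5 keeps its hydrogen.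

The numbers compared are electronic energies in the gas phase; the energies at both levels rest on the geometries optimised at B3LYP-D3(BJ)/def2-SVP; which barrier is the lower is said only for gaps over 1.0 kcal/mol; both members' barriers are counted from the separated molecules. For the 2-methoxyphenyl member the barrier at B3LYP/def2-SVP is 9.6 kcal/mol, for the 2-fluorophenyl member it is 10.1 kcal/mol; at 0.5 kcal/mol apart the two are too close to call. At B3LYP-D3(BJ)/def2-SVP one finds a barrier of 4.0 kcal/mol for the 2-methoxyphenyl member and of 5.1 kcal/mol for the 2-fluorophenyl member; between the two lies a gap of 1.1 kcal/mol, the 2-methoxyphenyl member being the lower. Between B3LYP/def2-SVP and B3LYP-D3(BJ)/def2-SVP the two barriers move by -5.6 kcal/mol (the 2-methoxyphenyl member) and -5.0 kcal/mol (the 2-fluorophenyl member); the gap between the two, counted as the 2-fluorophenyl member's barrier less the 2-methoxyphenyl member's, changes from +0.5 kcal/mol to +1.1 kcal/mol, by 0.6 kcal/mol. Taking the counted pairs of the class together, 44 pairs of 32 reactions, a barrier's move has a median size of 4.4 kcal/mol, a gap's move one of 0.5 kcal/mol, and eight of ten gaps move by no more than 0.8 kcal/mol; among the 12 pairs with a called gap at B3LYP/def2-SVP the order is the same at B3LYP-D3(BJ)/def2-SVP for 10, the other way round for none and too close to call for 2; this pair is one of those counted. Where a further pair of the class comes in, the gap at B3LYP/def2-SVP carries over to B3LYP-D3(BJ)/def2-SVP as it is, within 0.8 kcal/mol in eight cases of ten; a barrier by itself moves by 4.4 kcal/mol in the median, at least twice as far as a gap (0.5 kcal/mol); these numbers leave aside how near either level comes to the truth. Worked on this pair: a move of 0.6 kcal/mol, within the 0.8 kcal/mol that eight of ten keep; and an order that cannot be called at B3LYP/def2-SVP is called at B3LYP-D3(BJ)/def2-SVP: the lower barrier is the 2-methoxyphenyl member's.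

How often such an estimate holds was counted on some computed cases of the class; for further cases it may hold less often.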